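`N#[C:5][C:7](N)=[C:8](O)[OH:1]`

Four atoms make up the ring in which the bonds change at the saddle point: O1, C5, C7 and C8. In the reactant `N#[C:5][C:7](N)=[C:8](O)[OH:1]`, the cyano carbon C5 hangs on C7, and C7 is doubly bonded to C8, which carries two hydroxyl groups. One of these holds O1.

What has to happen for the products `N[C:7]#[C:8]O` and `N#[C:5][OH:1]` to come out? The hydroxyl group of O1 must pass from C8 to the cyano carbon. O1-C5 forms. C7-C5 breaks, and C8-O1 breaks. What stays between C7 and C8 is drawn as a triple bond in the aminoalkyne fragment, with the amino group still on C7 and the other hydroxyl group still on C8.

Where do the structures come from? The saddle point and the minima on both sides of it were optimised at B3LYP-D3(BJ)/def2-SVP, and every other level adds single points on those structures. One convention comes before any energy: unless something else is named, an energy here is an electronic energy at B3LYP-D3(BJ)/def2-SVP in the gas phase, and a barrier is counted from the minimum at the reactant end of the path.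

How high is the barrier of such a four-membered exchange, and how much does the answer depend on the level that is asked? The shifts are taken up ahead of the barriers themselves.

What does leaving out the dispersion term do, with the basis set kept? In the calculation, going from B3LYP-D3(BJ)/def2-SVP to B3LYP/def2-SVP//B3LYP-D3(BJ)/def2-SVP, in electronic energy in the gas phase, moves the barrier, counted from the minimum at the reactant end of the path, by 0.3 kcal/mol, which counts as about the same.

What comes of the step to the next level? Here going from B3LYP-D3(BJ)/def2-SVP to M06-2X/def2-TZVP//B3LYP-D3(BJ)/def2-SVP, in electronic energy in the gas phase, raises the barrier, counted from the minimum at the reactant end of the path, by 9.6 kcal/mol.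

And the remaining level? For this one, going from B3LYP-D3(BJ)/def2-SVP to ωB97M-V/def2-TZVP//B3LYP-D3(BJ)/def2-SVP, in electronic energy in the gas phase, raises the barrier, counted from the minimum at the reactant end of the path, by 5.4 kcal/mol.

Which barriers stand behind these shifts? Taken in the same order of levels, the barrier in electronic energy above the minimum at the reactant end of the path in the gas phase, always with the saddle point and the minima on both sides as optimised at B3LYP-D3(BJ)/def2-SVP, comes to 88.4 kcal/mol at B3LYP-D3(BJ)/def2-SVP, 88.7 kcal/mol at B3LYP/def2-SVP, 98.0 kcal/mol at M06-2X/def2-TZVP and 93.9 kcal/mol at ωB97M-V/def2-TZVP.

What does the fragmentation cost from end to end? At the geometry's own level the computed path has a reaction energy of 51.6 kcal/mol in electronic energy between the minima at the two ends of the path at B3LYP-D3(BJ)/def2-SVP in the gas phase. The single points that come next in the order yield a reaction energy of 51.2 kcal/mol in electronic energy between the minima at the two ends of the path at B3LYP/def2-SVP//B3LYP-D3(BJ)/def2-SVP in the gas phase. Next stands a reaction energy of 52.3 kcal/mol in electronic energy between the minima at the two ends of the path at M06-2X/def2-TZVP//B3LYP-D3(BJ)/def2-SVP in the gas phase. The series closes with a reaction energy of 54.7 kcal/mol in electronic energy between the minima at the two ends of the path at ωB97M-V/def2-TZVP//B3LYP-D3(BJ)/def2-SVP in the gas phase.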